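Start with what the drawing alone allows. The step is `C=[CH:5][NH:8][C:1](C)(N)[CH2:3]C>>C=[C-:5]/[NH+:8]=[C:1](\C)N.C[CH3:3]`. In the reactant C1 carries four substituents: a methyl group, an amino group, the nitrogen N8 and an ethyl group attached through its methylene carbon C3. N8 bears one hydrogen of its own and links C1 to a vinyl group, and the inner vinyl carbon C5 holds the hydrogen H5. Which bonds must change? The drawing answers that much: C5-H5 breaks, C3-H5 forms and C1-C3 breaks, so the ethyl group leaves as ethane, with H5 as its new hydrogen. C1-N8 rises to a double bond in the other fragment, which is drawn with a positive charge on N8 and a negative charge on C5.

What would one predict from that alone, with no calculation at hand? The forecaster reasoned that positive character emerging at C1 would spread onto both nitrogens. It concluded that C1-C3 should stretch first and that H5 should lag, since C5 would gain nothing from losing its hydrogen. The path was expected to run in two stages: the ethyl fragment would pull away, and then C3 would abstract H5 from C5. The forecaster reasoned that the separated charges of the products would make the step uphill, and that the transition state should lie late and resemble those products. The forecaster argued that a strong bond at C5, poor alignment of the breaking and forming bonds and a high-energy charged product would all push the barrier up.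

What has to be known to test all this? Heights, lengths and bond orders along the path, and a definition of each. What follows is electronic energy at B3LYP-D3(BJ)/def2-SVP in the gas phase wherever nothing else is named, with each barrier counted from the minimum at the reactant end of the path. For the bonds, by bond order is meant the Wiberg bond order in the IAO basis, by charge the IAO charge.

On the climb, how long are C3-H5, C5-H5 and C1-C3, and what bond orders do they have? At 25% of the stretch of the path in which the bonds change the electronic energy at B3LYP-D3(BJ)/def2-SVP in the gas phase is 49.8 kcal/mol above the minimum at the reactant end of the path, with C3-H5 at 2.09 Å (bond order 0.03), C5-H5 at 1.09 Å (0.91), C1-C3 at 2.22 Å (0.68).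

Next comes the highest point of the path: where along the stretch does it lie? The transition state comes at 63% of the stretch of the path in which the bonds change. And what do the same three bonds look like there? At 63% of the stretch of the path in which the bonds change the electronic energy at B3LYP-D3(BJ)/def2-SVP in the gas phase is 79.3 kcal/mol above the minimum at the reactant end of the path, with C3-H5 at 1.41 Å (bond order 0.47), C5-H5 at 1.40 Å (0.48), C1-C3 at 2.60 Å (0.21).

How high is that point, counted properly? The climb comes out as a 79.3 kcal/mol barrier in electronic energy above the minimum at the reactant end of the path at B3LYP-D3(BJ)/def2-SVP in the gas phase. Beside it stands an 86.7 kcal/mol barrier in electronic energy above the minimum at the reactant end of the path at ωB97M-V/def2-TZVP//B3LYP-D3(BJ)/def2-SVP in the gas phase. The blind forecast of 72.0 kcal/mol for the barrier in electronic energy above the minimum at the reactant end of the path at B3LYP-D3(BJ)/def2-SVP in the gas phase came out 7.3 kcal/mol too low. On placement along the path, the blind forecast that the transition state would be late does not hold: judged by how far the bond changes have come, the transition state is central.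

Now the hydrogen itself. Does it leave C5 and reach C3 in separate movements, or in one? Along the path C5-H5 and C3-H5 change together. The form of the whole path is the next thing to ask about. The blind forecast that the path would run in two stages does not hold: along the path the bonds change in one stage.

That leaves the carbon-carbon bond and how it stands against the hydrogen transfer. Where along the stretch does each of the two breaking bonds pass its midpoint? C1-C3 is half changed at 47% of the stretch of the path in which the bonds change, and C5-H5 is half changed at 63% of that stretch. Regarding the sequence of these two bonds, the blind forecast that C1-C3 would change before C5-H5 along the path has the numbers leaning its way: they put C1-C3 ahead, though not by enough on every measure for a firm call.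

Past the transition state, what remains of C5-H5 and C1-C3, and how short has C3-H5 become? At 75% of the stretch of the path in which the bonds change the electronic energy at B3LYP-D3(BJ)/def2-SVP in the gas phase is 72.1 kcal/mol above the minimum at the reactant end of the path, with C3-H5 at 1.12 Å (bond order 0.80), C5-H5 at 1.74 Å (0.15), C1-C3 at 2.69 Å (0.06). The point at 75% of that stretch is not the path's end: its energy stands 18.1 kcal/mol above the minimum at the product end of the path. The step as a whole has a 54.0 kcal/mol reaction energy in electronic energy between the minima at the two ends of the path at B3LYP-D3(BJ)/def2-SVP in the gas phase.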